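`COC(=O)[C:5](/[CH:7]=[N:8]/C(C)C)=[N+:4]=[N-:2]`

Trust nothing that is not drawn, and begin with the structure. C5 carries the methyl ester group and is bonded to N4, the middle nitrogen of the diazo unit, which bears the formal positive charge. N2, at the tip of that unit, bears the formal negative charge. The third neighbour of C5 is C7, a carbon with one hydrogen, and C7 is double-bonded to N8. N8 in turn carries the isopropyl group. In the open-chain reactant, no bond joins N2 and N8. The reaction as drawn is `COC(=O)[C:5](/[CH:7]=[N:8]/C(C)C)=[N+:4]=[N-:2]>>COC(=O)[c:5]1[cH:7][n:8](C(C)C)[n:2][n:4]1`. As drawn, from left to right, this step is a ring closure of an alpha-diazoimine to a 1,2,3-triazole.

The product as drawn has a five-membered ring. Going round that ring one meets C5, C7, N8, N2 and N4. The ester group stays on C5, the isopropyl group stays on N8, and C7 keeps its hydrogen. N8-N2 forms, and it is the one new bond. No bond is lost in the drawing. Bond orders are Wiberg bond orders in the IAO basis. By that measure the order of C7-C5 goes up, and the orders of N8-C7 and N4-N2 go down. In the Kekulé form of the product, though, N4-N2 is still drawn double, while C5-N4 drops from double to single.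

Energies come next, under one convention: unless something else is named, an energy here is an electronic energy at B3LYP-D3(BJ)/def2-SVP in the gas phase, and a barrier is counted from the minimum at the reactant end of the path.

Look at N8 and N2, the atoms of the new bond. How far apart are they, and at what energy? At 1% of the stretch of the path in which the bonds change the electronic energy at B3LYP-D3(BJ)/def2-SVP in the gas phase is 5.3 kcal/mol above the minimum at the reactant end of the path, with N8-N2 at 2.65 Å (bond order 0.11).

The top of the climb is the next thing to pin down. Where does it lie? The transition state lies at 34% of the stretch of the path in which the bonds change. Is that early or late, going by the bonds? Judged by how far the bond changes have come, the transition state is early. And how high is it? The climb comes out as a barrier of 7.1 kcal/mol in electronic energy above the minimum at the reactant end of the path at B3LYP-D3(BJ)/def2-SVP in the gas phase. Beside it stands a barrier of 9.4 kcal/mol in electronic energy above the minimum at the reactant end of the path at ωB97M-V/def2-TZVP//B3LYP-D3(BJ)/def2-SVP in the gas phase.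

Is one saddle all there is, or does a minimum sit between the two ends? The path runs in two stages through a single transition state, with no minimum between them. When does N8-N2 reach the middle of its change? N8-N2 reaches half of its change at 65% of the stretch of the path in which the bonds change.

Stay with N8-N2. How short has it become at the last point of the stretch? At 99% of the stretch of the path in which the bonds change the electronic energy at B3LYP-D3(BJ)/def2-SVP in the gas phase is 11.0 kcal/mol below the minimum at the reactant end of the path, with N8-N2 at 1.43 Å (bond order 1.15). At 99% of that stretch the path is not yet at its end: the energy there lies 7.0 kcal/mol above the minimum at the product end of the path. The calculation finds a reaction energy in electronic energy between the minima at the two ends of the path at B3LYP-D3(BJ)/def2-SVP in the gas phase that comes to -18.0 kcal/mol.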